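A: The forecaster thought at once of a cycloaddition run backwards. The bicycle is `CC1CC2CC1N=N2`, with labels `C[CH:6]1[CH2:3][CH:9]2C[CH:1]1[N:2]=[N:4]2`. An azo unit, N2 and N4, joins the two bridgehead carbons C1 and C9. A two-carbon bridge, C6 and C3, joins the same bridgeheads, and C6 carries the methyl group.

B: And what leaves?

A: The two-carbon bridge. C1-C6 breaks and C9-C3 breaks. The bridge departs as propene, `[CH2:3]=[CH:6]C`, and what remains is the five-membered ring `[CH:1]1=[N:2][N:4]=[CH:9]C1`. In the drawn structures C6-C3 rises to a double bond. C1-N2 rises to a double bond and so does C9-N4. N2-N4 drops to a single bond.

B: How did the forecaster get from there to the look of the transition state?

A: The forecaster reasoned that two sigma bonds are traded for pi bonds, so the step should cost energy. It reasoned that the ring product would get little back from conjugation. A dissociative step of that kind should have a transition state close to the products, the forecaster argued, with both breaking bonds expected to be stretched past a normal single bond.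

B: Did it treat the two bonds alike?

A: The forecaster thought that the methyl group on C6 would stabilise any radical or cationic character arising there as the bond to C1 stretches. The other bond ends at an unsubstituted methylene, so the forecaster expected C1-C6 to be the longer of the two at the saddle point.

B: And the barrier?

A: The forecaster assumed that the azo unit would help little, since the nitrogens are not the atoms that let go. It expected only a small lowering from the methyl group. Its guess for the barrier was the value it thought usual for a bicycle of this kind with no special driving force.

B: Then the geometry. Where do the two bonds start?

A: The calculation gives C1-C6 measuring 1.56 Å at the reactant end of the path and C9-C3 measuring 1.55 Å.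

B: And C1-C6 at the saddle point?

A: There the calculation finds C1-C6 measuring 2.24 Å at the transition state. On that length, the forecast of 2.35 Å for C1-C6 came out 0.11 Å too long, which counts as a hit.

B: The methylene side?

A: The calculation gives C9-C3 measuring 2.16 Å. For this bond, the forecast of 2.15 Å for C9-C3 came out 0.01 Å too short, which counts as a hit.

B: Lengths are one gauge. What do the bond orders say?

A: A word on terms: by bond order is meant the Wiberg bond order in the IAO basis, by charge the IAO charge, at B3LYP-D3(BJ)/def2-SVP. The calculation gives a C1-C6 bond order of 0.35 at the transition state and a C9-C3 bond order of 0.39. In the departing bridge it gives a C6-C3 bond order of 1.49.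

B: And the ring that stays?

A: The calculation gives a C1-N2 bond order of 1.48, a C9-N4 bond order of 1.44 and an N2-N4 bond order of 1.39.

B: How far along is the breaking, counted that way?

A: By the calculation, the two breaking bonds have made 62% of their change in bond order on average. On the position of the saddle point, the blind forecast that the transition state would be late holds: this is a late transition state.

B: Is there any stop on the way?

A: By the calculation, the path has a single stage.

B: Now the energies. What convention applies?

A: This one: unless something else is named, an energy here is an electronic energy at M06-2X/def2-TZVP on geometries from B3LYP-D3(BJ)/def2-SVP in the gas phase, and a barrier is counted from the minimum at the reactant end of the path. For the step from end to end the calculation gives a 24.2 kcal/mol reaction energy in electronic energy between the minima at the two ends of the path at M06-2X/def2-TZVP//B3LYP-D3(BJ)/def2-SVP in the gas phase.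

B: How high is the climb at the other two levels?

A: One calculation gives a barrier in electronic energy above the minimum at the reactant end of the path at B3LYP-D3(BJ)/def2-SVP in the gas phase that comes to 43.2 kcal/mol. Another gives a barrier in electronic energy above the minimum at the reactant end of the path at ωB97M-V/def2-TZVP//B3LYP-D3(BJ)/def2-SVP in the gas phase that comes to 50.0 kcal/mol.

B: And at the level the forecaster was asked about?

A: There the calculation gives a barrier in electronic energy above the minimum at the reactant end of the path at M06-2X/def2-TZVP//B3LYP-D3(BJ)/def2-SVP in the gas phase that comes to 47.1 kcal/mol. On the barrier, the blind forecast of 44.0 kcal/mol for the barrier in electronic energy above the minimum at the reactant end of the path at M06-2X/def2-TZVP//B3LYP-D3(BJ)/def2-SVP in the gas phase came out 3.1 kcal/mol too low.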